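The forecaster thought at once of the negatively charged sulfur on the ring and of the open methyl carbon carrying bromine. As drawn, the reaction is `O=[N+]([O-])c1ccc([S-:7])cc1.[CH3:5][Br:2]>>O=[N+]([O-])c1ccc([S:7][CH3:5])cc1.[Br-:2]`. As drawn, from left to right, this step is a bimolecular nucleophilic substitution of an alkyl halide by an anion. Partner A is `O=[N+]([O-])c1ccc([S-:7])cc1`, which bears S7, and partner B is `[CH3:5][Br:2]`, which bears Br2 and C5.

Read from the drawing, S7 sits on a benzene ring with a nitro group para to it, and C5 is a methyl carbon that carries Br2. On the right-hand side S7 is bonded to C5, and Br2 stands alone as bromide. So the S7-C5 bond forms and the C5-Br2 bond breaks in this step.

The first question is how hard the attack should be. The forecaster reasoned that a soft sulfur attacker and a good leaving group should make for an easy attack at so open a carbon. The forecaster expected the nitro group to draw electron density away from the sulfur and to make the climb harder than for a ring without it. It reasoned that the openness of the methyl carbon should still keep the barrier low. The forecaster argued that a polar medium should stabilise the complex of the two partners well. The forecaster concluded with a figure for the barrier above that complex.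

The second question is the shape of the saddle point. The forecaster reasoned that sulfur is a large third-row atom and that the S7-C5 bond should therefore be long at the transition state. The forecaster expected C5-Br2 to stretch as well, and it guessed a length for each bond. The forecaster weighed the swap of a carbon-bromine bond for a stronger carbon-sulfur bond against the weakened sulfur. It concluded that the transition state would be central.

Now to the computed structures and energies, one question at a time. For the energies, unless something else is named, an energy here is an electronic energy at ωB97M-V/def2-TZVP on geometries from B3LYP-D3(BJ)/ma-def2-SVP (with p functions on hydrogen) in a conductor-like polarizable continuum model of acetonitrile and a barrier is counted from the complex of the two partners; the geometries were optimised in that medium too. The height of the climb comes first. The barrier in electronic energy above the complex of the two partners in a conductor-like polarizable continuum model of acetonitrile, always with the saddle point and the minima on both sides as optimised at B3LYP-D3(BJ)/ma-def2-SVP (with p functions on hydrogen), comes to 9.1 kcal/mol at B3LYP-D3(BJ)/ma-def2-SVP (with p functions on hydrogen), 12.8 kcal/mol at M06-2X/def2-TZVP, 10.8 kcal/mol at PBE0-D3(BJ)/def2-TZVP, 14.3 kcal/mol at ωB97X-D/def2-TZVP and 13.5 kcal/mol at ωB97M-V/def2-TZVP. The blind forecast of 15.0 kcal/mol for the barrier in electronic energy above the complex of the two partners at ωB97M-V/def2-TZVP//B3LYP-D3(BJ)/ma-def2-SVP (with p functions on hydrogen) in a conductor-like polarizable continuum model of acetonitrile proved 1.5 kcal/mol too high, which counts as a hit.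

The step as a whole comes out at a reaction energy of -29.2 kcal/mol at ωB97M-V/def2-TZVP//B3LYP-D3(BJ)/ma-def2-SVP (with p functions on hydrogen) in a conductor-like polarizable continuum model of acetonitrile, in electronic energy, between the minima at the two ends of the path. On the orbital side, the gap from the HOMO of partner B to the LUMO of partner A at B3LYP-D3(BJ)/ma-def2-SVP (with p functions on hydrogen), 5.2 eV, is larger than the gap from the HOMO of partner A to the LUMO of partner B at B3LYP-D3(BJ)/ma-def2-SVP (with p functions on hydrogen), 4.8 eV.

Next come the distances, starting with the bond to sulfur. The finished bond stands at an S7-C5 distance of 1.82 Å at the product end of the path. The optimised saddle point has an S7-C5 distance of 2.58 Å at the transition state. The forecast of 2.30 Å for S7-C5 proved 0.28 Å too short.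

The bond to bromine is the other one to look at. The path opens with a C5-Br2 distance of 1.97 Å at the reactant end of the path. The saddle point then has a C5-Br2 distance of 2.38 Å at the transition state. The forecast of 2.40 Å for C5-Br2 proved 0.02 Å too long, which counts as a hit.

That leaves the electrons and the bond orders. The charges are IAO charges and the bond orders are of Wiberg's kind, in the IAO basis, at B3LYP-D3(BJ)/ma-def2-SVP (with p functions on hydrogen). On the sulfur side the path opens with S7 with a charge of -0.56 e at the reactant end of the path and reaches S7 with a charge of -0.34 e at the transition state. On the bromine side it opens with Br2 with a charge of -0.12 e at the reactant end of the path and reaches Br2 with a charge of -0.55 e at the transition state. Counted over whole molecules, partner A has given up 0.31 e of charge at the transition state, and partner B has taken up 0.31 e of charge at the transition state.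

How far have the two bonds come at the saddle point? The structure there carries S7-C5 with a bond order of 0.37 at the transition state and C5-Br2 with a bond order of 0.55. S7-C5 has covered 36% of the way to its product bond order, and C5-Br2 has covered 44% of the way to its product bond order. The two forming and breaking bonds have made 40% of their change in bond order on average. The blind forecast that the transition state would be central holds: this is a central transition state.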